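Look at `[H]/[N:6]=[C:7]([CH:1]=C)/[C:2](N)=[N:8]/N` with me, and start with what sits on the reacting atoms. C7 is an imine carbon: it is double-bonded to N6, which bears a hydrogen, and it carries the vinyl group through C1 and the neighbouring carbon C2. C2 holds an amino group and is double-bonded to N8, and N8 in turn bears an amino group of its own. Now compare with the product, `C=[CH:1][N:8](N)[C:2](N)=[C:7]=[NH:6]`. What has happened to the vinyl group? It has left C7 and sits on N8. So C7-C1 breaks and C1-N8 forms. C2-C7 rises to a double bond, and C2-N8 drops to a single bond. That leaves C7 with two double bonds as drawn, one to C2 and one to N6, and N8 with three single bonds.

Which atoms make up the ring at the saddle point? C1, C7, C2 and N8, four of the five labelled atoms; N6 stands outside that ring, and so does the changing bond C7-N6.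

The saddle point and the minima on both sides of it were optimised at B3LYP-D3(BJ)/def2-SVP; any other level enters as a single point on those structures. How high is the barrier for this vinyl shift, and what does each level make of it? What does the reaction energy come to? One convention before any number: barriers are counted from the minimum at the reactant end of the path; unless something else is named they are given in electronic energy, in the gas phase, at B3LYP-D3(BJ)/def2-SVP.

For the climb to the saddle point, the barrier in electronic energy above the minimum at the reactant end of the path in the gas phase, always with the saddle point and the minima on both sides as optimised at B3LYP-D3(BJ)/def2-SVP, comes to 70.3 kcal/mol at B3LYP-D3(BJ)/def2-SVP, 70.0 kcal/mol at B3LYP/def2-SVP and 73.9 kcal/mol at M06-2X/def2-TZVP.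

Now the two ends of the path. The geometry's own level gives a reaction energy of 36.0 kcal/mol in electronic energy between the minima at the two ends of the path at B3LYP-D3(BJ)/def2-SVP in the gas phase. The second level yields a reaction energy of 35.6 kcal/mol in electronic energy between the minima at the two ends of the path at B3LYP/def2-SVP//B3LYP-D3(BJ)/def2-SVP in the gas phase. From the third level comes a reaction energy of 34.4 kcal/mol in electronic energy between the minima at the two ends of the path at M06-2X/def2-TZVP//B3LYP-D3(BJ)/def2-SVP in the gas phase.

Back to the barrier, and to the differences against the geometry's own level. In the calculation, going from B3LYP-D3(BJ)/def2-SVP to B3LYP/def2-SVP//B3LYP-D3(BJ)/def2-SVP, in electronic energy in the gas phase, moves the barrier, counted from the minimum at the reactant end of the path, by 0.2 kcal/mol, which counts as about the same. And the other level? Here, going from B3LYP-D3(BJ)/def2-SVP to M06-2X/def2-TZVP//B3LYP-D3(BJ)/def2-SVP, in electronic energy in the gas phase, raises the barrier, counted from the minimum at the reactant end of the path, by 3.7 kcal/mol.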